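`C[O:1][C:2][CH2:3]c1ccccn1`

How does H3 get from C3 over to C2 in this step, and what does the move cost?

Begin with the bonds in `C[O:1][C:2][CH2:3]c1ccccn1>>C[O:1]/[CH:2]=[CH:3]\c1ccccn1`: H3-C2 has to form and H3-C3 has to break. As drawn, from left to right, this step is a 1,2-shift of hydrogen in a singlet carbene.

Now read the groups around those bonds. In the reactant, C2 is bonded only to O1 and C3, and O1 bears a methyl group. C3 carries H3, a second hydrogen and the pyridine ring, joined through the ring carbon next to the nitrogen. In the product, C3-C2 rises to a double bond, and C2 holds both O1 and the former H3.

That leaves several open questions. Where does H3 stand between the two carbons at the saddle point? How far has each bond changed there? Which way does charge go as H3 crosses?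

Take the lengths at the two ends of the path: the optimised structures have H3-C3 measuring 1.10 Å at the reactant end of the path and H3-C2 measuring 1.10 Å at the product end of the path. At the saddle point, the calculation finds lengths of 1.32 Å for H3-C2 and 1.32 Å for H3-C3 at the transition state.

How far has each bond come? The charges are IAO charges and the bond orders are of Wiberg's kind, in the IAO basis, at B3LYP-D3(BJ)/def2-SVP. H3-C2 stands at 46% of its change in bond order at the transition state, and H3-C3 stands at 51% of its change in bond order. The step shows a synchronicity of 0.94 at the transition state.

And what of the carbon-carbon and carbon-oxygen bonds at C2? These stand at a bond order of 1.41 for C3-C2 at the transition state and a bond order of 1.24 for O1-C2.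

For the charge, start with the moving atom, which appears as H3 with a charge of 0.13 e at the reactant end of the path and H3 with a charge of 0.24 e at the transition state. The receiving carbon appears as C2 with a charge of -0.01 e at the reactant end of the path and C2 with a charge of -0.10 e at the transition state. The carbon that gives up H3 appears as C3 with a charge of -0.30 e at the reactant end of the path and C3 with a charge of -0.23 e at the transition state.

Where between reactant and product does the saddle point lie? This is a central transition state. Does anything intervene along the way? The path has a single stage.

Now for the cost. The setting, unless another is named: electronic energy, ωB97X-D/def2-TZVP//B3LYP-D3(BJ)/def2-SVP, the gas phase, with a barrier measured from the reactant at its lowest located minimum. The calculation arrives at a barrier of 26.4 kcal/mol above the reactant at its lowest located minimum, in electronic energy at ωB97X-D/def2-TZVP//B3LYP-D3(BJ)/def2-SVP in the gas phase.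

Does a surrounding medium alter that figure? Going from the gas phase to the SMD (solvation model based on density) continuum model of acetonitrile at B3LYP-D3(BJ)/def2-SVP, in electronic energy, moves the barrier, counted from the reactant at its lowest located minimum, by 0.8 kcal/mol: the two values count as about the same.

Where does the step end? The computed answer is a reaction energy that comes to -49.3 kcal/mol between the reactant and the product, each at its lowest located minimum, in electronic energy at ωB97X-D/def2-TZVP//B3LYP-D3(BJ)/def2-SVP in the gas phase.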